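Student: In `Fc1cccc([C@H:3]([F:5])[CH2:4][SiH3:9])c1>>Fc1cccc([CH:3]=[CH2:4])c1.[F:5][SiH3:9]`, which number is "the barrier"?

Tutor: Si9-F5 has to form, while Si9-C4 and C3-F5 have to break. C3 carries F5 and the fluorinated benzene ring, and C4 carries the silyl group, so the fluorine and the silicon are attached to neighbouring carbons. C4-C3 rises to a double bond, and the silicon leaves with the fluorine as `F[SiH3]`, beside the alkene `C=Cc1cccc(F)c1`. The step drawn here, read from left to right, is a four-centre beta-elimination of a 2-substituted ethylsilane.

Between these two ends lies one saddle point, and your question has several correct answers, all for that same point. How high does it stand? Above which starting point? With which treatment of the electrons, and in which surroundings?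

Start with a convention. Unless something else is named, an energy here is an electronic energy at ωB97M-V/def2-TZVP on geometries from B3LYP-D3(BJ)/def2-SVP in the gas phase, and a barrier is counted from the reactant at its lowest located minimum. For our saddle point, the calculation gives a barrier in electronic energy above the reactant at its lowest located minimum at ωB97M-V/def2-TZVP//B3LYP-D3(BJ)/def2-SVP in the gas phase that comes to 30.7 kcal/mol.

The path also has a minimum of its own at the reactant end, and that minimum is a second place to start counting. From there the same saddle point carries a barrier in electronic energy above the minimum at the reactant end of the path at ωB97M-V/def2-TZVP//B3LYP-D3(BJ)/def2-SVP in the gas phase that comes to 30.0 kcal/mol.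

Now keep the geometries and vary the level. The barrier in electronic energy above the reactant at its lowest located minimum in the gas phase, always with the saddle point and the minima on both sides as optimised at B3LYP-D3(BJ)/def2-SVP, comes to 32.0 kcal/mol at B3LYP-D3(BJ)/def2-SVP, 34.2 kcal/mol at M06-2X/def2-TZVP, 30.6 kcal/mol at PBE0-D3(BJ)/def2-TZVP, 34.6 kcal/mol at ωB97X-D/6-311+G(d,p) and 30.7 kcal/mol at ωB97M-V/def2-TZVP. Each of these can also be read against the level that supplied the geometries. Set against B3LYP-D3(BJ)/def2-SVP, M06-2X/def2-TZVP//B3LYP-D3(BJ)/def2-SVP raises the barrier, counted from the reactant at its lowest located minimum, by 2.2 kcal/mol, both in electronic energy in the gas phase. In the same way, set against B3LYP-D3(BJ)/def2-SVP, ωB97X-D/6-311+G(d,p)//B3LYP-D3(BJ)/def2-SVP raises the barrier, counted from the reactant at its lowest located minimum, by 2.6 kcal/mol, both in electronic energy in the gas phase. Going in the opposite direction, set against B3LYP-D3(BJ)/def2-SVP, PBE0-D3(BJ)/def2-TZVP//B3LYP-D3(BJ)/def2-SVP lowers the barrier, counted from the reactant at its lowest located minimum, by 1.4 kcal/mol, both in electronic energy in the gas phase.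

The last thing to vary is the surroundings of the molecule, through four continuum models. Going from the gas phase to a conductor-like polarizable continuum model of acetonitrile at B3LYP-D3(BJ)/def2-SVP, in electronic energy, lowers the barrier, counted from the reactant at its lowest located minimum, by 3.7 kcal/mol. Beside it, going from the gas phase to the SMD (solvation model based on density) continuum model of acetonitrile at B3LYP-D3(BJ)/def2-SVP, in electronic energy, lowers the barrier, counted from the reactant at its lowest located minimum, by 4.2 kcal/mol. Then comes the other solvent, where going from the gas phase to a conductor-like polarizable continuum model of toluene at B3LYP-D3(BJ)/def2-SVP, in electronic energy, lowers the barrier, counted from the reactant at its lowest located minimum, by 2.0 kcal/mol. Beside that, going from the gas phase to the SMD (solvation model based on density) continuum model of toluene at B3LYP-D3(BJ)/def2-SVP, in electronic energy, lowers the barrier, counted from the reactant at its lowest located minimum, by 2.0 kcal/mol.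

Where does the step lead? The step has a reaction energy in electronic energy between the minima at the two ends of the path at ωB97M-V/def2-TZVP//B3LYP-D3(BJ)/def2-SVP in the gas phase that comes to -18.3 kcal/mol. It also has a reaction energy in electronic energy between the minima at the two ends of the path at B3LYP-D3(BJ)/def2-SVP in the gas phase that comes to -15.4 kcal/mol.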